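Student: Where along the path does the ring of `[H]/N=C1/C=CCO1` open, and how high is the climb to `N=C=CCC=O`?

Start with what the drawing shows. The reactant `[H]/N=[C:2]1\[O:6][CH2:8][CH:3]=[CH:7]1` is a ring of five atoms. C2 carries an exocyclic imine nitrogen and is joined in the ring to O6 on one side and to C7 on the other. O6 is bonded to C8, a saturated carbon that bears H8. C8 is bonded to C3, and C3 and C7 share the ring's double bond. The product `N=[C:2]=[CH:7][CH2:3][CH:8]=[O:6]` is an open chain. To get there, C2-O6 breaks and C8-H8 breaks, while C3-H8 forms. C8-O6 rises to a double bond, C2-C7 rises to a double bond, and C7-C3 drops to a single bond. The six atoms C2, O6, C8, H8, C3 and C7 make up the ring of reacting atoms at the transition state, although H8 only moves from one carbon to its direct neighbour.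

What would one expect from the structures alone? The forecaster reasoned that a hydrogen moving between adjacent carbons has an awkward route, so the ring bond to oxygen should loosen before the hydrogen migrates. It therefore expected a single transition state on a path with two recognisable stages. The forecaster thought the difficulty of the hydrogen move would push the transition state late. It expected the old bond to H8 to be stretched before the new one had properly formed, so that C8-H8 would change earlier than C3-H8. The forecaster judged that such a hydrogen shift joined to ring rupture should carry a high barrier, and it guessed a value on those grounds.

Now walk the path. Two conventions are needed for that: the level is B3LYP-D3(BJ)/def2-SVP in the gas phase and the energies are given in electronic energy, unless something else is named; a barrier is counted from the minimum at the reactant end of the path, and by bond order is meant the Wiberg bond order in the IAO basis.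

Look at the start of the stretch, and ask where H8 stands between its two carbons and what length the ring bond to oxygen has: 1% into the stretch of the path in which the bonds change, the electronic energy at B3LYP-D3(BJ)/def2-SVP in the gas phase stands at 14.1 kcal/mol above the minimum at the reactant end of the path; C3-H8 is 1.85 Å long (bond order 0.02), C8-H8 is 1.13 Å long (0.87), C2-O6 is 1.46 Å long (0.94).

Next, where is the top? The transition state lies at 37% of the stretch of the path in which the bonds change. At that place the calculation gives a barrier of 60.8 kcal/mol in electronic energy above the minimum at the reactant end of the path at B3LYP-D3(BJ)/def2-SVP in the gas phase. Beside it stands a barrier of 62.8 kcal/mol in electronic energy above the minimum at the reactant end of the path at ωB97M-V/def2-TZVP//B3LYP-D3(BJ)/def2-SVP in the gas phase. On the height, the blind forecast of 54.0 kcal/mol for the barrier in electronic energy above the minimum at the reactant end of the path at B3LYP-D3(BJ)/def2-SVP in the gas phase came out 6.8 kcal/mol too low. On the position of the top, the blind forecast that the transition state would be late does not hold: judged by how far the bond changes have come, the transition state is central.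

Past the top, the same three bonds are worth a second look, with an eye on whether H8 has arrived at C3 and on what remains between C2 and O6: 73% into the stretch of the path in which the bonds change, the electronic energy at B3LYP-D3(BJ)/def2-SVP in the gas phase stands at 48.6 kcal/mol above the minimum at the reactant end of the path; C3-H8 is 1.12 Å long (bond order 0.86), C8-H8 is 2.01 Å long (0.04), C2-O6 is 1.82 Å long (0.35).

Do the bonds change as one or in sequence? For the ring bond against the hydrogen transfer, along the path C2-O6 lags behind C8-H8, and along the path C3-H8 changes before C2-O6. So the forecast that the ring bond to oxygen would loosen before the hydrogen migrates does not hold. On the shape of the path, the blind forecast that the path would run in two stages does not hold: the path runs in one stage. That leaves the two bonds to H8 themselves, and on their sequence, the forecast that C8-H8 would change before C3-H8 along the path stays open: the calculation does not settle it.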